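`Cl[c:3]1o[cH:5][cH:2][cH:6]1.O=C(C(F)(F)F)[CH:8]=[CH2:9]`

Six atoms make up the ring in which the bonds change: C3, C6, C2 and C5 of the furan `Cl[c:3]1[cH:6][cH:2][cH:5]o1`, and C8 and C9 of the enone `[CH2:9]=[CH:8]C(=O)C(F)(F)F`. C3 bears the chlorine, and C8 bears the trifluoroacetyl group. C3-C8 forms and C5-C9 forms, which gives the oxygen-bridged bicycle `O=C([C@H:8]1[CH2:9][C@@H:5]2[CH:2]=[CH:6][C@@:3]1(Cl)O2)C(F)(F)F`. Within the furan, C3-C6 drops to a single bond, C2-C5 drops to a single bond, and C6-C2 rises to a double bond. In the enone, C8-C9 drops to a single bond. The saddle point located for this step is exo, with the enone s-cis. How high does it stand above the two reactants, and how does that height depend on the kind of energy quoted and on the level of theory?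

A convention comes before any value: energies are given in electronic energy at ωB97M-V/def2-TZVP//B3LYP-D3(BJ)/def2-SVP in the gas phase, unless something else is named, and a barrier is counted from the separated molecules. On this footing the saddle point has a 15.4 kcal/mol barrier in electronic energy above the separated molecules at ωB97M-V/def2-TZVP//B3LYP-D3(BJ)/def2-SVP in the gas phase. The vibrational ground state is the next term to include, and going from electronic energy to electronic energy with zero-point energy at B3LYP-D3(BJ)/def2-SVP in the gas phase raises the barrier, counted from the separated molecules, by 1.4 kcal/mol. The enthalpy of activation is the difference in enthalpy between the transition state and the reactants, made up of the electronic energy, the zero-point energy and the thermal terms. For this step, going from electronic energy to enthalpy at B3LYP-D3(BJ)/def2-SVP in the gas phase moves the barrier, counted from the separated molecules, by 0.7 kcal/mol, which counts as about the same. The free energy comes next, and going from electronic energy to free energy (harmonic, 1 atm) at B3LYP-D3(BJ)/def2-SVP in the gas phase raises the barrier, counted from the separated molecules, by 14.9 kcal/mol. With the low modes treated after Grimme, the computed value is a 31.0 kcal/mol barrier in free energy (low modes after Grimme, 1 atm) above the separated molecules at ωB97M-V/def2-TZVP//B3LYP-D3(BJ)/def2-SVP in the gas phase. With the other standard state, the same treatment gives a 29.1 kcal/mol barrier in free energy (low modes after Grimme, 1 M) above the separated molecules at ωB97M-V/def2-TZVP//B3LYP-D3(BJ)/def2-SVP in the gas phase.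

What do other levels give on the same geometries? Set side by side, the barrier in electronic energy above the separated molecules in the gas phase, always with the saddle point and the minima on both sides as optimised at B3LYP-D3(BJ)/def2-SVP, comes to 10.0 kcal/mol at B3LYP-D3(BJ)/def2-SVP, 12.6 kcal/mol at M06-2X/6-31G(d), 15.1 kcal/mol at M06-2X/def2-TZVP, 7.1 kcal/mol at PBE0-D3(BJ)/def2-SVP and 15.4 kcal/mol at ωB97M-V/def2-TZVP. Against the level of the geometry itself, in electronic energy in the gas phase, the change from B3LYP-D3(BJ)/def2-SVP to M06-2X/6-31G(d)//B3LYP-D3(BJ)/def2-SVP raises the barrier, counted from the separated molecules, by 2.6 kcal/mol. With the triple-zeta basis, in electronic energy in the gas phase, the change from B3LYP-D3(BJ)/def2-SVP to M06-2X/def2-TZVP//B3LYP-D3(BJ)/def2-SVP raises the barrier, counted from the separated molecules, by 5.1 kcal/mol. For the remaining functional, in electronic energy in the gas phase, the change from B3LYP-D3(BJ)/def2-SVP to PBE0-D3(BJ)/def2-SVP//B3LYP-D3(BJ)/def2-SVP lowers the barrier, counted from the separated molecules, by 2.9 kcal/mol.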